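Start with what hangs on the reacting atoms. One starting material is `Cl[C:9]#[N+:5][N-:3]c1ccccc1`. Its carbon C9 carries a chlorine and has a triple bond to N5, which has the formal positive charge. N3, next to it, has the formal negative charge and carries a phenyl ring. The other starting material is `CNC(=O)[CH:8]=[CH2:7]`. C8 carries the amide group, whose nitrogen has one methyl on it, and C8 has one hydrogen of its own. C7, at the other end of the double bond, is a plain methylene end. The chlorine and the phenyl ring sit on the two outer atoms of the chain C9, N5, N3, and the amide sits on one end of the alkene.

The step as drawn is `Cl[C:9]#[N+:5][N-:3]c1ccccc1.CNC(=O)[CH:8]=[CH2:7]>>CNC(=O)[C@H:8]1[C:9](Cl)=[N:5][N:3](c2ccccc2)[CH2:7]1`. The step drawn here, read from left to right, is a 1,3-dipolar cycloaddition of a nitrile imine to an alkene. Two bonds form, C9-C8 and N3-C7, while C9-N5 drops from a triple to a double bond and C8-C7 drops to a single bond. The drawing pairs the carbon bearing the chlorine with the carbon bearing the amide, and the nitrogen bearing the phenyl ring with the methylene end. The product `CNC(=O)[C@@H]1CN(c2ccccc2)N=C1Cl` holds a five-membered ring. The chlorine, the phenyl ring and the amide all stay on, each on its original atom.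

Anyone planning this reaction wants to know how high the climb is and where along the path the top lies. Energies are given in electronic energy at B3LYP-D3(BJ)/def2-SVP in the gas phase and a barrier is counted from the complex of the two partners, unless something else is named. Charges are IAO charges and bond orders are Wiberg bond orders in the IAO basis.

For the atom pairs C9 with C8 and N3 with C7, the point at 2% of the stretch of the path in which the bonds change has an electronic energy at B3LYP-D3(BJ)/def2-SVP in the gas phase of 4.4 kcal/mol above the complex of the two partners, with 2.73 Å for C9-C8 (bond order 0.05), 2.79 Å for N3-C7 (0.05). Where is the top of the climb? The transition state is reached at 37% of the stretch of the path in which the bonds change. How high is it? The calculation gives a barrier of 6.6 kcal/mol at B3LYP-D3(BJ)/def2-SVP in the gas phase, in electronic energy, above the complex of the two partners, beside a barrier of 8.3 kcal/mol at ωB97M-V/def2-TZVP//B3LYP-D3(BJ)/def2-SVP in the gas phase, in electronic energy, above the complex of the two partners. The shape there is s-cis, with the oxygen of the carbonyl group on C8 on the same side of its bond to C8 as the double bond C8-C7. Is this transition state early or late? At the transition state the two forming bonds stand, on average, at 20% of their change in bond order; under 40% counts as early and over 60% as late, so it is early; the per cent of the stretch measures something else, the place on the way. Along the path the bonds change in one stage.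

Back at C9 with C8 and N3 with C7, the point at 49% of the stretch of the path in which the bonds change has an electronic energy at B3LYP-D3(BJ)/def2-SVP in the gas phase of 5.3 kcal/mol above the complex of the two partners, with 2.23 Å for C9-C8 (bond order 0.34), 2.27 Å for N3-C7 (0.33). From the point at 49% of that stretch the energy has 66.5 kcal/mol yet to fall to the minimum at the product end of the path. The step has a -61.2 kcal/mol reaction energy at B3LYP-D3(BJ)/def2-SVP in the gas phase, in electronic energy, between the minima at the two ends of the path.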